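The forecaster could see the structures, the bonds that change, the level and the medium, and it could see no number of the calculation.

What stands on the page? As drawn, the reaction runs `C/[CH:1]=[CH:7]\C#N.FC(F)(F)[C:3](=[O:8])[O:6][OH:9]>>C[C@@H:1]1[C@H:7](C#N)[O:9]1.FC(F)(F)[C:3]([OH:8])=[O:6]`. As drawn, from left to right, this step is an epoxidation of an alkene by a peracid (the Prilezhaev reaction). Partner A is `C/[CH:1]=[CH:7]\C#N`, which bears C1 and C7, and partner B is `[O:8]=[C:3]([O:6][OH:9])C(F)(F)F`, which bears C3, O6, O8, O9 and H9. In partner A, C1 carries a methyl group, C7 carries a cyano group, and a double bond joins the two carbons. In partner B, C3 carries the trifluoromethyl group, a double bond to O8 and a single bond to O6; O6 is linked to O9, which holds H9. From left to right, C1-O9, C7-O9 and H9-O8 form, while O9-O6 and O9-H9 break. O6-C3 rises to a double bond, C3-O8 drops to a single bond, and C1-C7 drops to a single bond.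

How high should the barrier be? The forecaster reasoned that the cyano group on C7 pulled density from the double bond, which would make partner A a poor partner for an electrophilic oxygen transfer. It expected this to push the barrier up. It reasoned that the trifluoromethyl group made partner B a stronger oxygen donor, which should offset part of that rise. From these two effects the forecaster judged how high the barrier should stand.

What should the transition state look like? The forecaster assumed that O9-O6 would be partly broken there. It reasoned that H9 would stay mostly on O9 and only partway to O8, so that the proton's move should trail the oxygen transfer. It reasoned that partner A should shift the saddle point toward the product, and that the position of H9 should keep it central overall.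

Now the energies. Unless something else is named, an energy here is a free energy (harmonic, 1 M) at ωB97M-V/def2-TZVP on geometries from B3LYP-D3(BJ)/def2-SVP in the gas phase and a barrier is counted from the complex of the two partners. First the overall balance: the calculation has a reaction energy of -50.7 kcal/mol at ωB97M-V/def2-TZVP//B3LYP-D3(BJ)/def2-SVP in the gas phase, in free energy (harmonic, 1 M), between the minima at the two ends of the path. What does it cost to bring the partners to the geometry of the saddle point? The electronic distortion energy of partner A at B3LYP-D3(BJ)/def2-SVP in the gas phase, 2.4 kcal/mol, is smaller than that of partner B, 25.1 kcal/mol. Beside that stands an electronic interaction energy of -15.6 kcal/mol between the two distorted partners at the transition state at B3LYP-D3(BJ)/def2-SVP in the gas phase. Next comes the climb itself. On the geometries optimised at B3LYP-D3(BJ)/def2-SVP, the saddle point's and those of the minima on both sides, the barrier in free energy (harmonic, 1 M) above the complex of the two partners in the gas phase comes to 18.9 kcal/mol at B3LYP-D3(BJ)/def2-SVP, 32.8 kcal/mol at M06-2X/def2-TZVP, 20.7 kcal/mol at PBE0-D3(BJ)/def2-TZVP, 28.2 kcal/mol at ωB97X-D/def2-SVP and 29.1 kcal/mol at ωB97M-V/def2-TZVP. The blind forecast of 22.0 kcal/mol for the barrier in free energy (harmonic, 1 M) above the complex of the two partners at ωB97M-V/def2-TZVP//B3LYP-D3(BJ)/def2-SVP in the gas phase came out 7.1 kcal/mol too low.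

What do the changing bonds measure at the saddle point? Take the peroxide bond: the calculation has O9-O6 at 1.43 Å at the reactant end of the path, and the optimised saddle point has O9-O6 at 1.82 Å at the transition state. The forecast of 1.85 Å for O9-O6 came out 0.03 Å too long, which counts as a hit.

The proton is the next question. Its old bond shows O9-H9 at 0.99 Å at the reactant end of the path and then O9-H9 at 1.01 Å at the transition state. The new bond to O8 settles at H9-O8 at 0.99 Å at the product end of the path, and the saddle point has H9-O8 at 1.69 Å at the transition state. The forecast of 1.45 Å for H9-O8 came out 0.24 Å too short.

And the reach of the oxygen toward the two carbons? C7-O9 at the transition state, 2.20 Å, is longer than C1-O9, 1.94 Å. They end as C1-O9 at 1.44 Å at the product end of the path and C7-O9 at 1.43 Å.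

Charges are IAO charges and bond orders are Wiberg bond orders in the IAO basis, at B3LYP-D3(BJ)/def2-SVP. Which way does charge go between the partners? The gap from the HOMO of partner B to the LUMO of partner A at B3LYP-D3(BJ)/def2-SVP, 7.2 eV, is larger than the gap from the HOMO of partner A to the LUMO of partner B at B3LYP-D3(BJ)/def2-SVP, 5.9 eV. Partner A has given up 0.29 e of charge at the transition state, and partner B has taken up 0.29 e of charge at the transition state. Inside partner B, the calculation has O6 with a charge of -0.12 e at the reactant end of the path and O6 with a charge of -0.30 e at the transition state.

How far have the bonds come at the saddle point? The carbonyl end of partner B has a bond order of 1.32 for O6-C3 and a bond order of 1.64 for C3-O8. Partner A has a bond order of 1.41 for C1-C7. O9-O6 stands at 47% of its change in bond order, and C1-O9 stands at 40% of its change in bond order. C7-O9 stands at 28% of its change in bond order, and H9-O8 stands at 9% of its change in bond order. O9-H9 stands at 8% of its change in bond order. The several forming and breaking bonds have made 26% of their change in bond order on average. The blind forecast that the transition state would be central does not hold: the saddle point is early.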